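Let us start with what is drawn on the board. The first partner is `COC(=O)[C:2]#[N+:5][N-:7]C`. C2 carries the methyl ester group and is drawn with a triple bond to N5, which bears the formal positive charge. N7, next to it, bears the formal negative charge and a methyl group. The second partner is `[CH:1]#[CH:9]`, with nothing but hydrogen on C1 and C9. The product `COC(=O)[c:2]1[n:5][n:7](C)[cH:9][cH:1]1` is a five-membered ring. To get there, C2-C1 forms and N7-C9 forms, and no bond of either partner is broken outright.

What would one say about the energies from the drawings alone? The forecaster reasoned that a reactive dipole and a small alkyne should meet without much resistance. It thought the ester group would change the height of the barrier only slightly. It reasoned that counting from a bound complex of the partners should add somewhat to the climb. For the reaction energy the forecaster expected a strongly negative value, since it reasoned that two new sigma bonds would replace pi bonding and that the product ring would bring extra stabilisation.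

Now we need a convention: barriers are counted from the complex of the two partners; unless something else is named they are given in electronic energy, in the gas phase, at ωB97M-V/def2-TZVP//B3LYP-D3(BJ)/def2-SVP. With that fixed, the saddle point stands for a 10.0 kcal/mol barrier in electronic energy above the complex of the two partners at ωB97M-V/def2-TZVP//B3LYP-D3(BJ)/def2-SVP in the gas phase. On the height of the climb, the blind forecast of 13.0 kcal/mol for the barrier in electronic energy above the complex of the two partners at ωB97M-V/def2-TZVP//B3LYP-D3(BJ)/def2-SVP in the gas phase came out 3.0 kcal/mol too high. The other end of the path brings a reaction energy in electronic energy between the minima at the two ends of the path at ωB97M-V/def2-TZVP//B3LYP-D3(BJ)/def2-SVP in the gas phase that comes to -114.5 kcal/mol. The blind forecast of -78.0 kcal/mol for the reaction energy in electronic energy between the minima at the two ends of the path at ωB97M-V/def2-TZVP//B3LYP-D3(BJ)/def2-SVP in the gas phase came out 36.5 kcal/mol too high.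

We walk through the kinds of energy next. For the vibrational ground level, going from electronic energy to electronic energy with zero-point energy at B3LYP-D3(BJ)/def2-SVP in the gas phase moves the barrier, counted from the complex of the two partners, by 0.1 kcal/mol, which counts as about the same. The enthalpy of activation is the difference in heat content between saddle point and starting complex, thermal contributions included. Here we get a 9.1 kcal/mol barrier in enthalpy above the complex of the two partners at ωB97M-V/def2-TZVP//B3LYP-D3(BJ)/def2-SVP in the gas phase. One step on, the calculation yields a 12.8 kcal/mol barrier in free energy (harmonic, 1 atm) above the complex of the two partners at ωB97M-V/def2-TZVP//B3LYP-D3(BJ)/def2-SVP in the gas phase. Treating the soft vibrations differently leaves us with an 11.7 kcal/mol barrier in free energy (low modes after Grimme, 1 atm) above the complex of the two partners at ωB97M-V/def2-TZVP//B3LYP-D3(BJ)/def2-SVP in the gas phase. With the other standard state we write down a 12.8 kcal/mol barrier in free energy (harmonic, 1 M) above the complex of the two partners at ωB97M-V/def2-TZVP//B3LYP-D3(BJ)/def2-SVP in the gas phase.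

Then the functional, on unchanged geometries: with the saddle point and the minima on both sides kept as optimised at B3LYP-D3(BJ)/def2-SVP, the barrier in electronic energy above the complex of the two partners in the gas phase comes to 7.1 kcal/mol at B3LYP-D3(BJ)/def2-SVP, 9.3 kcal/mol at M06-2X/6-31G(d), 6.4 kcal/mol at PBE0-D3(BJ)/def2-SVP, 10.9 kcal/mol at ωB97X-D/def2-TZVP and 10.0 kcal/mol at ωB97M-V/def2-TZVP. Against the geometry's own method, set against B3LYP-D3(BJ)/def2-SVP, ωB97X-D/def2-TZVP//B3LYP-D3(BJ)/def2-SVP raises the barrier, counted from the complex of the two partners, by 3.7 kcal/mol, both in electronic energy in the gas phase. Likewise, set against B3LYP-D3(BJ)/def2-SVP, M06-2X/6-31G(d)//B3LYP-D3(BJ)/def2-SVP raises the barrier, counted from the complex of the two partners, by 2.1 kcal/mol, both in electronic energy in the gas phase. For the third one, set against B3LYP-D3(BJ)/def2-SVP, PBE0-D3(BJ)/def2-SVP//B3LYP-D3(BJ)/def2-SVP moves the barrier, counted from the complex of the two partners, by 0.7 kcal/mol, which counts as about the same, both in electronic energy in the gas phase.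

The surroundings come at the end: going from the gas phase to a conductor-like polarizable continuum model of toluene at B3LYP-D3(BJ)/def2-SVP, in electronic energy, moves the barrier, counted from the complex of the two partners, by 0.6 kcal/mol, which counts as about the same. In the second description of that solvent, going from the gas phase to the SMD (solvation model based on density) continuum model of toluene at B3LYP-D3(BJ)/def2-SVP, in electronic energy, moves the barrier, counted from the complex of the two partners, by 0.5 kcal/mol, which counts as about the same.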